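Let's begin with what you can read off the drawing, the groups on and next to the reacting atoms: `C[C:7]#[N+:6][CH2-:1].FC(F)[C:9](C1CC1)=[O:5]>>C[C:7]1=[N:6][CH2:1][O:5][C@:9]1(C(F)F)C1CC1`. The step drawn here, read from left to right, is a 1,3-dipolar cycloaddition of a nitrile ylide to a carbonyl group.

What is each molecule? On the left you have the nitrile ylide, a chain of three reacting atoms. C1 at one end is a methylene carbon with a formal negative charge, N6 in the middle bears a formal positive charge, and C7 at the other end carries a methyl group and has a triple bond to N6. Its partner is a ketone, with C9 doubly bonded to O5. What sits on C9? A difluoromethyl group and a cyclopropyl group.

And on the right? You find one molecule, a ring of five atoms with one oxygen and one nitrogen in it, and with no formal charge. Which bonds are new? Two bonds form: C7-C9 joins one end of the ylide to the carbonyl carbon, and C1-O5 joins the other end to the carbonyl oxygen. Which bonds are gone? C9-O5 drops to a single bond, and the triple bond at N6 gives way to a double bond to C7. What has become of C9? It is a stereocentre in the product, drawn with one defined configuration.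

Energies, geometries and harmonic frequencies alike come from B3LYP-D3(BJ)/def2-SVP, gas phase; the class is one in which two molecules become one; both reaction energies are taken between the separate, relaxed molecules of the two sides, the reactant side's energy being taken off the product side's. A correction of +5.4 kcal/mol leads from this step's reaction energy of -58.6 kcal/mol in electronic energy to -53.2 kcal/mol with zero-point energy. Zero-point energy is what vibrations hold even at absolute zero; where two molecules join, part of their translation and rotation turns into new vibrations, which add to the product side's zero-point energy. Across all classes, over 22,029 computed steps in which two molecules become one (none larger than 28 non-hydrogen atoms), the middle one of the corrections is +4.5 kcal/mol; four in five stay between +3.4 kcal/mol and +5.6 kcal/mol; for a similar step of a class not counted here: add 4.5 kcal/mol to its electronic reaction energy; margin 1.1 kcal/mol. That count is mostly of cycloadditions, though, and a whole class of any kind can lie outside its margin. In this one class 51 steps are counted: median correction +6.0 kcal/mol, four fifths of them between +5.6 kcal/mol and +6.6 kcal/mol; this step's own correction lies under that range. To estimate the reaction energy with zero-point energy of a further step of this class, add 6.0 kcal/mol to its electronic reaction energy and allow 0.6 kcal/mol, as far as that range reaches from the median; such a margin covers the correction alone and says nothing of how accurate either reaction energy is. This step by the coarser rule: -54.1 kcal/mol, against -53.2 kcal/mol from the calculation, a gap of 0.9 kcal/mol, inside that rule's margin of 1.1 kcal/mol. By the class's median, -58.6 kcal/mol plus 6.0 kcal/mol, the estimate for this step is -52.6 kcal/mol: a gap of 0.6 kcal/mol to the computed -53.2 kcal/mol, inside the class's margin of 0.6 kcal/mol; the nearer estimate is the class's; since the class's margin is the longer side of the class's range, a step beyond the end nearer the median can still lie inside that margin.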